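`CCC[B:7](CCC)[CH2:6][C:1]#[N:5]`

Take two bonds, B7-N5 and B7-C6, and find them in the step as drawn: `CCC[B:7](CCC)[CH2:6][C:1]#[N:5]>>CCC[B:7](CCC)[N:5]=[C:1]=[CH2:6]`. B7-N5 forms and B7-C6 breaks. What happens to the atoms in between? Read along the chain: C6 is bonded to C1, and C1 is bonded to N5. On the left, C6-C1 is drawn as a single bond and C1-N5 as a triple bond. On the right, C6-C1 rises to a double bond and C1-N5 is drawn as a double bond. And the two propyl chains on B7? They stand on boron on both sides of the arrow. The step drawn here, read from left to right, is a 1,3 shift of boron from carbon to nitrogen in alpha-boryl nitriles.

Now you want energies, so where do the structures come from? The saddle point and the minima on both sides were optimised at B3LYP-D3(BJ)/def2-SVP, and every other level you meet here is a single point on those structures. That leaves two open questions for you. What does going from the geometry's own level to each other level do to the barrier? And how high is the barrier at each of them? Energies are given in electronic energy at B3LYP-D3(BJ)/def2-SVP in the gas phase, unless something else is named, and a barrier is counted from the reactant at its lowest located minimum.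

Take the same functional with another basis set. From B3LYP-D3(BJ)/def2-SVP to B3LYP-D3(BJ)/def2-TZVP//B3LYP-D3(BJ)/def2-SVP the barrier, counted from the reactant at its lowest located minimum, rises by 1.6 kcal/mol; both barriers are in electronic energy in the gas phase. And the third level, with another functional name and the basis set of the second? From B3LYP-D3(BJ)/def2-SVP to PBE0-D3(BJ)/def2-TZVP//B3LYP-D3(BJ)/def2-SVP the barrier, counted from the reactant at its lowest located minimum, falls by 1.7 kcal/mol; both barriers are in electronic energy in the gas phase.

How high, then, is the barrier itself? For this saddle point, one set of structures, the saddle point and the minima on both sides as optimised at B3LYP-D3(BJ)/def2-SVP, gives a barrier in electronic energy above the reactant at its lowest located minimum in the gas phase of 27.8 kcal/mol at B3LYP-D3(BJ)/def2-SVP, 29.4 kcal/mol at B3LYP-D3(BJ)/def2-TZVP and 26.1 kcal/mol at PBE0-D3(BJ)/def2-TZVP.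

Now turn to the two ends of the path, in the same order of levels. The step starts with a -6.4 kcal/mol reaction energy in electronic energy between the reactant and the product, each at its lowest located minimum at B3LYP-D3(BJ)/def2-SVP in the gas phase. Next comes a -4.0 kcal/mol reaction energy in electronic energy between the reactant and the product, each at its lowest located minimum at B3LYP-D3(BJ)/def2-TZVP//B3LYP-D3(BJ)/def2-SVP in the gas phase. The third entry is a -2.9 kcal/mol reaction energy in electronic energy between the reactant and the product, each at its lowest located minimum at PBE0-D3(BJ)/def2-TZVP//B3LYP-D3(BJ)/def2-SVP in the gas phase.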